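Start with what the drawing puts on and next to the reacting atoms: `CO[B:9](OC)[CH2:3]/[CH:6]=[CH:4]\C.C[CH:1]=[O:7]>>CO[B:9](OC)[O:7][C@H:1](C)[C@@H:4](C)[CH:6]=[CH2:3]`. The step drawn here, read from left to right, is an allylboration of an aldehyde.

What do you see on the boron partner? B9 carries two methoxy groups and the methylene carbon C3. C3 is joined to C6, and C6 is double-bonded to C4, which bears a methyl group and a hydrogen; across that double bond, you find C3 and this methyl group cis to each other. And the other molecule? It is acetaldehyde: C1 bears a methyl group and a hydrogen and is double-bonded to O7.

Which bonds change? C4-C1 forms, joining the methyl-bearing alkene carbon to the carbonyl carbon. B9-O7 forms as well, and C3-B9 breaks. Now look along the carbon chain of the boron partner: C4-C6 drops to a single bond, while C6-C3 rises to a double bond. O7-C1 drops to a single bond too.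

What is new in the product, `[CH2:3]=[CH:6][C@H:4](C)[C@@H:1](C)[O:7][B:9](OC)OC`? You now have a vinyl group, made of C6 and C3, on C4. B9 bears three oxygens, and C1 and C4 are stereocentres, as drawn.

One level throughout, B3LYP-D3(BJ)/def2-SVP, geometries and harmonic frequencies included; 298.15 K, ideal gases at 1 atm each; in this class two molecules meet at the saddle point; each barrier is taken from the separated molecules. The path computed for this step runs through the boat saddle point. A free energy of activation holds more than the electronic barrier: the changes in zero-point energy and thermal enthalpy, and the entropy change times minus the temperature. A correction of +17.2 kcal/mol leads from this step's barrier of 4.8 kcal/mol in electronic energy to 22.0 kcal/mol in free energy. The entropy term alone comes to +16.4 kcal/mol: at the saddle point two molecules move as one unit, and free motion has turned into vibration. In the 56 steps counted for this class the median correction is +17.2 kcal/mol, four in five from +16.3 kcal/mol to +18.2 kcal/mol; this step's correction lies inside that range. With only the electronic barrier of a further step in hand: add 17.2 kcal/mol, keep 1.0 kcal/mol as margin; at least four of five counted steps lay inside. 4.8 kcal/mol plus 17.2 kcal/mol makes 22.0 kcal/mol; computed: 22.0 kcal/mol; the gap, 0.0 kcal/mol, lies inside the margin.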